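The forecaster thought at once of a four-centre loss of a hydrogen molecule from a saturated two-carbon unit. The starting material is `CCOCCO`, and the labelled drawing `CCO[CH2:8][CH2:5]O` marks the atoms that matter. C8 carries the ethoxy oxygen and the hydrogen H8. C5 carries the hydroxyl group and the hydrogen H5. On the product side stand `CCO/[CH:8]=[CH:5]\O` and `[H][H]`. Reading one drawing against the other, C8-H8 breaks, C5-H5 breaks and H8-H5 forms, while C8-C5 rises to a double bond. The reacting atoms C8, H8, H5 and C5 close a ring of four atoms at the transition state.

The forecaster reasoned that two carbon-hydrogen bonds would have to come close to rupture while the new bond between the hydrogens was only partly made. It reasoned that the four atoms would overlap poorly in their square arrangement, and that a step of this kind should be among the most demanding of closed-shell reactions. The forecaster argued that the oxygen lone pairs on both carbons could feed into the developing double bond, and that this should take something off the barrier. It thought that this help would be limited because the four-centre geometry would leave little room for it. The forecaster concluded that the barrier should still be very large.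

On the geometry, the forecaster assumed that the new bond between the hydrogens would have to be largely built before the system could relax. It therefore expected a transition state resembling the products, with C5-H5 stretched a long way toward rupture. It also expected H8-H5 to be already close to the distance in a free hydrogen molecule. The transition state should then be late, in the forecaster's view.

Now to the optimised structures, beginning with the bond between the two hydrogens. The saddle point has H8-H5 measuring 0.97 Å at the transition state, and the path ends with H8-H5 measuring 0.76 Å at the product end of the path. For this distance, the blind forecast of 1.00 Å for H8-H5 at the transition state was 0.03 Å too long, which counts as a hit.

Next come the two bonds from carbon to hydrogen. On the hydroxyl-bearing carbon the path starts with C5-H5 measuring 1.11 Å at the reactant end of the path and reaches C5-H5 measuring 1.59 Å at the transition state. The forecast of 1.50 Å for C5-H5 was 0.09 Å too short, which counts as a hit. The partner bond on the ethoxy side can be set beside it: C8-H8 at the transition state, 1.60 Å, and C5-H5, 1.59 Å, are about the same. As for their course, along the path C8-H8 and C5-H5 change together, and the path runs in one stage. The saddle point itself is identified by a single imaginary frequency of 1346i cm-1.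

How high does the molecule have to climb to get there? A word on conventions comes before the answer: the level is B3LYP-D3(BJ)/def2-SVP in the gas phase and the energies are given in electronic energy, unless something else is named; a barrier is counted from the minimum at the reactant end of the path. The calculation finds a 94.1 kcal/mol barrier in electronic energy above the minimum at the reactant end of the path at B3LYP-D3(BJ)/def2-SVP in the gas phase. Against that figure, the blind forecast of 105.0 kcal/mol for the barrier in electronic energy above the minimum at the reactant end of the path at B3LYP-D3(BJ)/def2-SVP in the gas phase was 10.9 kcal/mol too high.

What remains is where the saddle point stands between the two ends of the path, and bond orders are the yardstick for that. Here charges are IAO charges and bond orders are Wiberg bond orders in the IAO basis. The two bonds from carbon to hydrogen show a C8-H8 bond order of 0.39 at the transition state and a C5-H5 bond order of 0.40. Between the hydrogens there is an H8-H5 bond order of 0.47, and the carbon backbone has a C8-C5 bond order of 1.36. Put as progress, H8-H5 has made 48% of its change in bond order, and C5-H5 has made 58% of its change in bond order. Over the whole set, on average the three forming and breaking bonds stand at 55% of their change in bond order. On the position of the saddle point, the blind forecast that the transition state would be late does not hold: the transition state is central.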